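Notes to self, one ring closure. The forecaster could see the structures, the bonds that change, the level, the medium and what was asked; it could see no number from the calculation. The step as drawn: `COC([C@H]1Cc2c3cc(cnc3[nH]c2[C@@H]([N:6]1CCC[CH2:4][Br:1])C1CCCCC1)C)=O>>Cc1cc2c([nH]c3c2C[C@H](C(=O)OC)[N+:6]2([C@H]3C3CCCCC3)CCC[CH2:4]2)nc1.[Br-:1]`. The drawing shows a displacement of bromide by an amine of the same chain, which closes a ring. In the reactant N6 is a tertiary ring nitrogen carrying a four-carbon chain, with bromine on C4, the terminal carbon. One ring neighbour of N6 bears the ester group and the other bears the cyclohexyl group. N6-C4 forms and C4-Br1 breaks. In the product N6 bears four carbons and a formal positive charge, and bromide stands apart.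

The forecaster reasoned that two neutral groups would become a separated cation and anion. It expected that charge separation to weigh on the barrier. The forecaster thought the five-membered closure would freeze only a few chain rotors. It judged bromide a good leaving group. The forecaster argued that the large polarisable framework would help to absorb the developing charge. The forecaster reasoned that the groups flanking N6 would get in the way as the nitrogen became four-coordinate. It thought the ester group would reduce the nucleophilicity of the nitrogen. The forecaster concluded that these effects would balance at one figure for the barrier. It expected C4-Br1 to stretch far beyond its normal length before the charge-separated side became accessible. It expected N6-C4 to stay noticeably longer than a finished ammonium bond. The forecaster thought the groups on N6 would keep that bond from getting shorter.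

Both energies and geometries rest on the neural network potential OrbMol v2. The zero is the minimum at the start of the path, with gas-phase free energy (1 atm, 298 K, low modes treated after Grimme), unless noted. The climb for this ring closure comes out as a barrier of 28.7 kcal/mol, and the blind forecast of 24.0 kcal/mol for the barrier turned out 4.7 kcal/mol too low. The step also carries a 14.4 kcal/mol reaction energy from the first minimum to the last, with the products together as an ion pair. The path was followed from a single initial conformer.

Now the geometry, beginning with the bond to bromine. The optimised structure has C4-Br1 at 1.95 Å at the path's start. Next comes C4-Br1 measuring 2.58 Å in the transition structure, and the forecast of 2.60 Å for C4-Br1 ended up 0.02 Å too long.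

A note on the next numbers: Wiberg bond orders are those of GFN2-xTB. The saddle point shows C4-Br1 with a bond order of 0.49 at the saddle and N6-C4 with a bond order of 0.37.

Now the new bond, with N6-C4 of length 1.55 Å at the path's product end. The saddle point itself has N6-C4 at 1.99 Å at the saddle point, and the guess of 2.05 Å for N6-C4 proved 0.06 Å too long. The potential was fitted to ωB97M-V with def2-TZVPD. The uphill reaction energy belongs to the gas phase. A polar solvent stabilises the ammonium and bromide ions, and there such a ring closure runs downhill.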